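`CCO[C@@H:5](C)[C:4](=O)[N:6]=[N+:9]=[N-:1]`

Start with what you can read off the drawing. C4 carries a carbonyl oxygen and has two neighbours: C5 on one side, and on the other the azide chain of N6, N9 and N1. C5 bears an ethoxy group, a methyl group and a hydrogen. Here is the step as drawn: `CCO[C@@H:5](C)[C:4](=O)[N:6]=[N+:9]=[N-:1]>>CCO[C@@H:5](C)[N:6]=[C:4]=O.[N:9]#[N:1]`. As drawn, from left to right, this step is a Curtius rearrangement.

Now compare the two sides. C5-N6 forms, C5-C4 breaks, N6-N9 breaks, C4-N6 rises to a double bond, and N9-N1 rises to a triple bond. N9 and N1 leave as dinitrogen, and the isocyanate keeps C5, N6 and C4.

What should this cost? The forecaster reasoned that the azide would have to distort and that the carbon-carbon bond would have to start breaking. The forecaster expected the ethoxy group on C5 to ease the climb somewhat. And what should come back at the end? The forecaster reasoned that the azide would be a high-energy group and that free dinitrogen and the isocyanate would be very stable. The forecaster expected a step that releases energy on those grounds.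

Now for the calculation. Energies are given in electronic energy at ωB97M-V/def2-TZVP//B3LYP-D3(BJ)/def2-SVP in the gas phase, unless something else is named, and a barrier is counted from the reactant at its lowest located minimum. The saddle point stands at a 28.4 kcal/mol barrier in electronic energy above the reactant at its lowest located minimum at ωB97M-V/def2-TZVP//B3LYP-D3(BJ)/def2-SVP in the gas phase. On the height of that saddle point, the blind forecast of 27.0 kcal/mol for the barrier in electronic energy above the reactant at its lowest located minimum at ωB97M-V/def2-TZVP//B3LYP-D3(BJ)/def2-SVP in the gas phase lies 1.4 kcal/mol under the calculated value and counts as a hit.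

So what is this number missing? Zero-point energy is the vibrational energy that a molecule keeps even in its lowest state. With that term in place, you have a 25.8 kcal/mol barrier in electronic energy with zero-point energy above the reactant at its lowest located minimum at ωB97M-V/def2-TZVP//B3LYP-D3(BJ)/def2-SVP in the gas phase. Next in line comes a 26.1 kcal/mol barrier in enthalpy above the reactant at its lowest located minimum at ωB97M-V/def2-TZVP//B3LYP-D3(BJ)/def2-SVP in the gas phase. Then comes a 25.4 kcal/mol barrier in free energy (harmonic, 1 atm) above the reactant at its lowest located minimum at ωB97M-V/def2-TZVP//B3LYP-D3(BJ)/def2-SVP in the gas phase.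

What about the treatment of the soft vibrations? The calculation gives a 25.4 kcal/mol barrier in free energy (low modes after Grimme, 1 atm) above the reactant at its lowest located minimum at ωB97M-V/def2-TZVP//B3LYP-D3(BJ)/def2-SVP in the gas phase. And the standard state? Switch it and you have a 25.4 kcal/mol barrier in free energy (harmonic, 1 M) above the reactant at its lowest located minimum at ωB97M-V/def2-TZVP//B3LYP-D3(BJ)/def2-SVP in the gas phase. Apply both changes and you arrive at a 25.4 kcal/mol barrier in free energy (low modes after Grimme, 1 M) above the reactant at its lowest located minimum at ωB97M-V/def2-TZVP//B3LYP-D3(BJ)/def2-SVP in the gas phase.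

Where does the step lead? The path ends at a reaction energy of -61.3 kcal/mol in electronic energy between the minima at the two ends of the path at ωB97M-V/def2-TZVP//B3LYP-D3(BJ)/def2-SVP in the gas phase. Beside that stands a reaction energy of -52.7 kcal/mol in electronic energy between the minima at the two ends of the path at B3LYP-D3(BJ)/def2-SVP in the gas phase. Last comes a reaction energy of -58.9 kcal/mol in electronic energy between the separate, relaxed molecules of the two sides at ωB97M-V/def2-TZVP//B3LYP-D3(BJ)/def2-SVP in the gas phase. The blind forecast of -35.0 kcal/mol for the reaction energy in electronic energy between the separate, relaxed molecules of the two sides at ωB97M-V/def2-TZVP//B3LYP-D3(BJ)/def2-SVP in the gas phase lies 23.9 kcal/mol over the calculated value.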